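`[CuH:4]<-1<-2(<-[CH:1](CNc3sc(c(N)n3)C(c3cccnc3)=O)=[CH2:2]1)<-[P:5](C)(C)CCC[P]2(C)C`

Both phosphorus atoms stay on Cu4 through this step, and the arm on C1 stays whole. That arm runs through a secondary amine to an aromatic ring holding sulfur and nitrogen. This ring carries an amino group and a ketone, and the ketone leads on to a second aromatic ring with a nitrogen in it. All the change sits at the metal end of the molecule.

Here is the step, start on the left of the double sign and end on its other side: `[CuH:4]<-1<-2(<-[CH:1](CNc3sc(c(N)n3)C(c3cccnc3)=O)=[CH2:2]1)<-[P:5](C)(C)CCC[P]2(C)C>>[Cu:4]<-1(<-[P:5](C)(CCC[P]1(C)C)C)[C@@H:1](CNc1nc(c(s1)C(c1cnccc1)=O)N)[CH3:2]`.

What happens here is an insertion of an alkene into a copper-hydrogen bond that leaves copper on the inner carbon. Now read the start. At the start Cu4 holds bis(dimethylphosphino)propane. Beside the phosphorus atoms, Cu4 holds H4 as a hydride and holds the alkene C1-C2 side-on. C2 is the terminal carbon of that alkene, and C1 is the carbon with the arm. As drawn, C2-H4 forms, and Cu4-H4 and Cu4-C2 break. At the end, C2 has become a methyl group, C1 is a new stereocentre bonded to Cu4, and the phosphorus atoms still sit on the metal.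

Both geometries and energies were computed with OrbMol v2, which is a neural network potential; OrbMol v2 aims to copy ωB97M-V/def2-TZVPD, and a small network taught at this level on similar steps corrected geometries and energies alike.

The drawing leaves some questions open. Who decided which way round the alkene adds, and what about the other way? The direction of addition was fixed by the drawing and not chosen by the calculation, and the direction with Cu4 on C2 is not covered here. Did any other part of the molecule get a turn at the metal? No other reactive group of the molecule was tested. Which spin state was used? All three points were treated with paired spins, as a singlet.

Now take the shape at the three points, starting with the hydrogen on its way across. Cu4-H4 passes from 1.59 Å in the reactant form to 1.60 Å at the transition state, and C2-H4 is 1.68 Å in the transition state and 1.10 Å in the product form. Next comes the metal and the terminal carbon. Cu4-C2 is 2.16 Å in the reactant form, 2.08 Å in the transition structure and 2.96 Å in the product form. The alkene itself tells its own story. C1-C2 moves from 1.36 Å in the reactant form to 1.42 Å at the saddle and to 1.53 Å in the product form. At the other end of the new arrangement, Cu4-C1 is 2.01 Å in the product form, and Cu4-P5 is 2.23 Å at the transition state and 2.27 Å in the product form.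

Then come the energies. Numbers mean gas-phase electronic energy, counted from the starting minimum. The path from the start passes over a saddle point 9.3 kcal/mol above the start. The barrier rests on a single starting conformer. Counted from the start, the final form is 21.0 kcal/mol lower. The final form then faces an activation barrier of 30.3 kcal/mol for the way back. And what about the vibrations of the travelling atom? The electronic energies contain no zero-point energy, while a hydrogen moves in this step.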